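Which bonds have to be made and broken can be read off the labelled atoms of `O=[C:6]=[C:4](Cl)Cl.C1[CH:3]=[CH:2]1>>O=[C:6]1[C:4](Cl)(Cl)[C@@H:2]2C[C@H:3]12`. The step drawn here, read from left to right, is a [2+2] cycloaddition of a ketene with an alkene to a cyclobutanone. C4-C2 and C6-C3 are the two new bonds. C4-C6 drops to a single bond, and C3-C2 drops to a single bond as well. The ketene is dichloroketene, `O=[C:6]=[C:4](Cl)Cl`. Its central carbon C6 is double-bonded to oxygen and to C4, and C4 bears two chlorine atoms. The alkene is cyclopropene, `[CH:2]1=[CH:3]C1`. C2 and C3 are its two doubly bonded carbons, each with one hydrogen, and a methylene carbon joins them as the third ring atom. The product, `O=[C:6]1[C@H:3]2C[C@H:2]2[C:4]1(Cl)Cl`, has a four-membered ring of C6, C4, C2 and C3, which shares C2-C3 with the three-membered ring. C2 and C3 are drawn as stereocentres. No structure was relaxed in a solvent model: each such model acts on the gas-phase geometries as they are; one level serves throughout, B3LYP-D3(BJ)/def2-SVP, and the energies are electronic; a barrier is counted from the separated molecules. For this step the calculation gives a barrier of 13.5 kcal/mol in the gas phase and of 11.6 kcal/mol in a conductor-like polarizable continuum model of toluene, a shift of -1.9 kcal/mol with the change of medium. Among the steps counted for the class, 79 in all, eight of ten shifts lie from -3.1 kcal/mol to -0.9 kcal/mol, around a median of -1.7 kcal/mol; this step is one of the counted; it lies within that span. For a further step that belongs to this class, to get the barrier in the conductor-like model of toluene, take 1.7 kcal/mol off the one in the gas phase; the margin that goes with the estimate is 1.4 kcal/mol, the farthest that the span runs from its median; the margin is as wide as the shift scatters in the class and says nothing of a model's accuracy; more than half of the median shift is margin here (1.4 kcal/mol of 1.7 kcal/mol): the direction carries to a further step, the size much less so. Worked through for this step, 13.5 kcal/mol less 1.7 kcal/mol equals 11.8 kcal/mol; the calculation in the conductor-like model of toluene gives 11.6 kcal/mol, so that 0.2 kcal/mol lies between the two, inside the margin; without the 1.7 kcal/mol of the rule the gap is 1.9 kcal/mol.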